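Start with what the drawings show, before any number is allowed in. One molecule is common to both reactions, `[CH:3]#[N+:5][CH2-:9]`, with C3 at one end, N5 in the middle and a methylene end at C9. The acetoxymethyl member brings `CC(=O)OCC[C:8]#[CH:6]`, and the benzyl member brings `c1ccc(CC[C:8]#[CH:6])cc1`. In each of these, C8 and C6 are the two carbons of the triple bond: C6 carries a hydrogen, and C8 carries a methylene. That methylene bears the group that differs, an ester-containing acetoxymethyl group in one member and a benzyl group in the other. The change therefore stands one carbon removed from C8, on neither atom that gains a bond.

The acetoxymethyl member runs as `[CH:3]#[N+:5][CH2-:9].CC(=O)OCC[C:8]#[CH:6]>>CC(=O)OCC[C:8]1=[CH:6][CH2:9][N:5]=[CH:3]1`, and the benzyl member as `[CH:3]#[N+:5][CH2-:9].c1ccc(CC[C:8]#[CH:6])cc1>>c1ccc(CC[C:8]2=[CH:6][CH2:9][N:5]=[CH:3]2)cc1`. Two bonds form, C3-C8 and C9-C6. The product carries a ring of five atoms, with the side chain outside it.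

What has to be known? Does a group at this distance from the triple bond touch the barrier at all? If it does, in which direction, and by how much? Does it reach the bond at the carbon holding the chain, or the bond at the other end? To ask about a barrier, one needs an energy scale. What follows is electronic energy at ωB97M-V/def2-TZVP on geometries from B3LYP-D3(BJ)/def2-SVP in the gas phase wherever nothing else is named, with each barrier counted from the separated molecules. For the two members, from the benzyl member to the acetoxymethyl member the barrier in electronic energy above the separated molecules at ωB97M-V/def2-TZVP//B3LYP-D3(BJ)/def2-SVP in the gas phase goes up by 1.1 kcal/mol, from 8.0 kcal/mol to 9.1 kcal/mol.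

One barrier for each member leaves the structures at the saddle point open, and those have to be looked at one bond at a time. The bond to ask about is C3-C8, at the carbon that holds the chain, and then C9-C6. How long are they in each member? C3-C8 at the transition state of the benzyl member, 2.42 Å, is shorter than C9-C6, 2.47 Å. For the other member, C3-C8 at the transition state of the acetoxymethyl member, 2.45 Å, and C9-C6, 2.44 Å, are about the same.

A length is one measure of a forming bond, and a second measure needs a definition. By bond order is meant the Wiberg bond order in the IAO basis, at B3LYP-D3(BJ)/def2-SVP. How do the two new bonds stand against each other in the benzyl member? At the transition state of the benzyl member, C9-C6 and C3-C8 are about equally far along. And what do the two members look like side by side? The two members are about the same in the C3-C8 distance, the C9-C6 distance, the share of its change in bond order that C3-C8 has made and the share of its change in bond order that C9-C6 has made, all at the transition state.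

Where on the path does the saddle point lie? The transition state is early in both members. A sceptic also asks where the two paths end. The reaction energy in electronic energy between the separate, relaxed molecules of the two sides at ωB97M-V/def2-TZVP//B3LYP-D3(BJ)/def2-SVP in the gas phase for the benzyl member, -95.5 kcal/mol, and that for the acetoxymethyl member, -94.8 kcal/mol, are about the same.

One check remains: does the same ordering of barriers appear with the method used for the geometries? The barrier in electronic energy above the separated molecules at B3LYP-D3(BJ)/def2-SVP in the gas phase for the benzyl member, 5.4 kcal/mol, is lower than that for the acetoxymethyl member, 6.9 kcal/mol.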